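The forecaster pictured `C[C:2]1=[C:4](c2cccc(C#N)c2)[C@@H:8]2CC[C@H:9]1[C:3]2=[O:6]>>C[C:2]1=[CH:9]CC[CH:8]=[C:4]1c1cccc(C#N)c1.[C-:3]#[O+:6]` as the loss of a one-carbon bridge. The larger ring of the reactant, counted without the carbonyl bridge, has six members. The carbonyl carbon C3, double-bonded to O6, spans the two bridgehead carbons C8 and C9, each of which carries one hydrogen. Two methylene groups link the bridgeheads on one side. On the other side lies the double bond C4-C2. C2 bears a methyl group, and C4 bears a phenyl ring with a cyano group in the meta position. C4 is joined to C8, and C2 is joined to C9. The step drawn here, read from left to right, is a cheletropic loss of carbon monoxide from a cyclic ketone to a diene. The two bonds that break are C8-C3 and C9-C3. C3 and O6 leave as carbon monoxide, `[C-]#[O+]`, and the ring that is left is the diene `C[C:2]1=[CH:9]CC[CH:8]=[C:4]1c1cccc(C#N)c1`. Read from the drawn structures, C8-C4 rises to a double bond, C2-C9 rises to a double bond, C3-O6 rises to a triple bond, and C4-C2 drops to a single bond.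

The forecaster reasoned that a large driving force should arise from relaxing the bicyclic skeleton, from the new conjugated diene and from the very stable carbon monoxide. Such a driving force should place the transition state early and keep the barrier low. The forecaster thought the alkene bridge should ease the loss of C3 because conjugation would develop as the bonds lengthen. The forecaster argued that the two breaking bonds should stretch nearly in concert, in a single allowed event. Some asymmetry should come from the substituents. The forecaster reasoned that the cyanophenyl group on C4 should delocalize the developing diene character at the C8 end better than the methyl group on C2 could at the C9 end, so C8-C3 should be slightly longer than C9-C3.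

What does the calculation make of this step? The path runs in one stage, and the saddle point on it carries a single imaginary frequency of 495i cm-1. Of the stretching of the two breaking bonds in the imaginary mode, C8-C3 makes up 63%. How far do the two breaking bonds stretch on the way there? The optimised reactant has a C8-C3 distance of 1.54 Å at the reactant end of the path and a C9-C3 distance of 1.54 Å. At the saddle point the calculation finds a C8-C3 distance of 2.04 Å at the transition state. The forecast of 2.18 Å for C8-C3 was 0.14 Å too long, which counts as a hit. The other breaking bond comes out with a C9-C3 distance of 2.17 Å. The forecast of 2.10 Å for C9-C3 was 0.07 Å too short, which counts as a hit. The guess that C8-C3 would be the longer of the two bonds, however, does not hold.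

Distances alone leave open how the bonding has changed, and the electron count between the atoms comes next. Bond orders are Wiberg bond orders in the IAO basis and charges are IAO charges, at B3LYP-D3(BJ)/def2-SVP. The bond order of C8-C3 at the transition state, 0.43, is larger than that of C9-C3, 0.36. The departing fragment has a C3-O6 bond order of 2.22 at the transition state. In the ring that remains, the structure has a C8-C4 bond order of 1.33, a C2-C9 bond order of 1.40 and a C4-C2 bond order of 1.33. How far along the path does this point stand? C8-C3 has covered 53% of the way to its product bond order, and C9-C3 has covered 61% of the way to its product bond order. The two breaking bonds have made 57% of their change in bond order on average, with a synchronicity of 0.93 at the transition state. On the position of the saddle point, the blind forecast that the transition state would be early does not hold: the saddle point is central.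

The charges can be followed atom by atom between the two points of the path. The carbonyl carbon C3 carries 0.40 e on C3 at the reactant end of the path and 0.18 e on C3 at the transition state. The bridgehead C8 holds -0.16 e on C8 at the reactant end of the path and -0.11 e on C8 at the transition state. The bridgehead C9 holds -0.17 e on C9 at the reactant end of the path and -0.12 e on C9 at the transition state.

The energies remain. The level is ωB97M-V/def2-TZVP//B3LYP-D3(BJ)/def2-SVP in the gas phase and the energies are given in electronic energy, unless something else is named; a barrier is counted from the minimum at the reactant end of the path. The two ends of the path are related by a reaction energy in electronic energy between the minima at the two ends of the path at ωB97M-V/def2-TZVP//B3LYP-D3(BJ)/def2-SVP in the gas phase that comes to 7.1 kcal/mol. At this level and in electronic energy, the forecast of a large driving force does not hold: the step is uphill. A surrounding medium enters as a shift of the climb, given here for two continuum treatments. Going from the gas phase to the SMD (solvation model based on density) continuum model of toluene at B3LYP-D3(BJ)/def2-SVP, in electronic energy, raises the barrier, counted from the reactant at its lowest located minimum, by 2.4 kcal/mol. Going from the gas phase to the SMD (solvation model based on density) continuum model of acetonitrile at B3LYP-D3(BJ)/def2-SVP, in electronic energy, raises the barrier, counted from the reactant at its lowest located minimum, by 3.5 kcal/mol. How high is the climb itself? On the geometries optimised at B3LYP-D3(BJ)/def2-SVP, the saddle point's and those of the minima on both sides, the barrier in electronic energy above the minimum at the reactant end of the path in the gas phase comes to 35.9 kcal/mol at B3LYP-D3(BJ)/def2-SVP, 35.8 kcal/mol at B3LYP/6-31G(d), 36.4 kcal/mol at M06-2X/def2-TZVP, 41.4 kcal/mol at ωB97X-D/6-311+G(d,p) and 39.0 kcal/mol at ωB97M-V/def2-TZVP. The blind forecast of 18.0 kcal/mol for the barrier in electronic energy above the minimum at the reactant end of the path at ωB97M-V/def2-TZVP//B3LYP-D3(BJ)/def2-SVP in the gas phase was 21.0 kcal/mol too low.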